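`C[C:1](/[CH:6]=[C:4](/c1ccco1)[CH:2]=[CH2:5])=[C:3]=O`

Notes to self, one step, one molecule. Reading the drawing from the ketene end: C1 carries a methyl group and is double-bonded to C3, and C3 carries the oxygen, so C1, C3 and the oxygen make up the ketene unit. C1 is also bonded to C6, a carbon with one hydrogen, and C6 is double-bonded to C4. C4 carries a furan ring, attached through the ring carbon next to the furan oxygen, and is singly bonded to C2. C2 has one hydrogen and is double-bonded to C5, a methylene end. The step as drawn: `C[C:1](/[CH:6]=[C:4](/c1ccco1)[CH:2]=[CH2:5])=[C:3]=O>>C[C:1]1=[CH:6][C:4](c2ccco2)=[CH:2][CH2:5][C:3]1=O`. The step drawn here, read from left to right, is a six-electron ring closure of a dienylketene to a cyclohexa-2,4-dienone.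

Now the bookkeeping on the drawing. The product holds a new six-membered ring with a ketone oxygen on it. One new bond closes that ring: C3-C5 forms. For the bond changes, bond orders are Wiberg bond orders in the IAO basis. In the drawing, C1-C6 and C4-C2 each rise to a double bond, while C3-C1, C6-C4 and C2-C5 each drop to a single bond. Each hydrogen stays on its carbon: C6 and C2 keep one each, and C5 keeps two. The methyl group stays on C1 and the furan ring stays on C4, both as substituents on the new ring. C3 keeps its oxygen, now as a ring carbonyl.

That is what the structures give; the rest has to come from the path. Unless something else is named, an energy here is an electronic energy at B3LYP-D3(BJ)/def2-SVP in the gas phase, and a barrier is counted from the minimum at the reactant end of the path.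

The pair to watch is C3 and C5, the two atoms of the new bond. In the calculation, at 5% of the stretch of the path in which the bonds change the electronic energy at B3LYP-D3(BJ)/def2-SVP in the gas phase is 3.5 kcal/mol above the minimum at the reactant end of the path, with C3-C5 at 2.56 Å (bond order 0.08).

Where does the transition state lie? The transition state comes at 38% of the stretch of the path in which the bonds change.

How high is it? The computed profile gives a barrier of 6.5 kcal/mol in electronic energy above the minimum at the reactant end of the path at B3LYP-D3(BJ)/def2-SVP in the gas phase. Right beside it stands a barrier of 10.1 kcal/mol in electronic energy above the minimum at the reactant end of the path at ωB97M-V/def2-TZVP//B3LYP-D3(BJ)/def2-SVP in the gas phase.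

How far has the bond change come at that saddle point? Judged by how far the bond change has come at the transition state, 26% (under 40% early, over 60% late), the transition state is early; the per cent of the stretch says where it lies on the way, which is another measure. The path has a single stage.

Where along the stretch is C3-C5 at the midpoint of its change? C3-C5 reaches half of its change at 55% of the stretch of the path in which the bonds change.

One more look at C3-C5. In the computed path, at 99% of the stretch of the path in which the bonds change the electronic energy at B3LYP-D3(BJ)/def2-SVP in the gas phase is 23.2 kcal/mol below the minimum at the reactant end of the path, with C3-C5 at 1.61 Å (bond order 0.92). At 99% of that stretch the path is not yet at its end: the energy there lies 9.1 kcal/mol above the minimum at the product end of the path. The step has a reaction energy of -32.3 kcal/mol in electronic energy between the minima at the two ends of the path at B3LYP-D3(BJ)/def2-SVP in the gas phase.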